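`C[N:1]=[N+:6]=[N-:3].Clc1ccc([C:8]#[CH:9])cc1`

Note to self: the ring to watch is made of five atoms, N1, N6, N3, C8 and C9, and the whole reaction as drawn is `C[N:1]=[N+:6]=[N-:3].Clc1ccc([C:8]#[CH:9])cc1>>C[n:1]1[n:6][n:3][c:8](-c2ccc(Cl)cc2)[cH:9]1`.

As drawn, from left to right, this step is a 1,3-dipolar cycloaddition of an azide to an alkyne.

On the left stand two molecules. One is methyl azide, `C[N:1]=[N+:6]=[N-:3]`, a chain of three nitrogens: the methyl group is on N1, N6 carries the formal plus charge and N3 the formal minus charge. The other is a terminal alkyne, `[CH:9]#[C:8]c1ccc(Cl)cc1`, with a triple bond between C8 and C9. C9 carries the hydrogen, and C8 carries the phenyl ring with its chlorine in the para position.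

On the right stands one molecule, the triazole `C[n:1]1[cH:9][c:8](-c2ccc(Cl)cc2)[n:3][n:6]1`. Two bonds form. N1-C9 is new and joins the methyl-bearing nitrogen to the hydrogen-bearing alkyne carbon. N3-C8 is new as well and joins the end nitrogen of the azide to the aryl-bearing carbon. The methyl group and the aryl group therefore end up on ring atoms that are not neighbours, with C9 between N1 and C8.

No bond is drawn as broken outright. C9-C8 stops being a triple bond and stands as a ring bond of the triazole. N1-N6 and N6-N3, both drawn double in the azide, are ring bonds there too. The formal charges on N6 and N3 are gone on the product side.

The geometries, the harmonic frequencies and the energies all come from one level, B3LYP-D3(BJ)/def2-SVP in the gas phase; in this class two molecules become one; both reaction energies are taken between the separate, relaxed molecules of the two sides, the reactant side's energy being taken off the product side's.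

For this step the calculation gives a reaction energy of -76.1 kcal/mol in electronic energy and of -71.1 kcal/mol with zero-point energy: its correction is +5.0 kcal/mol.

Zero-point energy is what vibrations hold even at absolute zero; where two molecules join, part of their translation and rotation turns into new vibrations, which add to the product side's zero-point energy.

Over 22,029 computed steps of every class in which two molecules become one (up to 28 non-hydrogen atoms), the correction has a median of +4.5 kcal/mol, and four in five lie between +3.4 kcal/mol and +5.6 kcal/mol; so a step of no known class is estimated by its electronic reaction energy plus 4.5 kcal/mol, with 1.1 kcal/mol as the margin. That count is mostly of cycloadditions, though, and a whole class of any kind can lie outside its margin.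

In this one class 427 steps are counted: median correction +4.9 kcal/mol, four fifths of them between +4.3 kcal/mol and +5.3 kcal/mol; the step told here stands inside that range.

Knowing the class sharpens the estimate: add 4.9 kcal/mol to the electronic reaction energy of a further step to reach the one with zero-point energy, margin 0.6 kcal/mol, as far as that range reaches from the median; neither margin says how accurate a reaction energy is at this level: each measures the spread of the correction.

Worked on this step, the rule by the count of molecules gives -71.6 kcal/mol; computed: -71.1 kcal/mol; 0.5 kcal/mol apart, inside the count's margin of 1.1 kcal/mol.

With the class known, -76.1 kcal/mol plus 4.9 kcal/mol comes to -71.2 kcal/mol, which leaves 0.1 kcal/mol to the computed -71.1 kcal/mol, inside the class's margin of 0.6 kcal/mol; the nearer estimate is the class's.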